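Six atoms make up the ring in which the bonds change in `N#C[c:2]1[cH:5][cH:9]o[cH:7]1.C[C:8](c1ncco1)=[S:4]>>C[C@@:8]1(c2ncco2)[C@@H:7]2O[C@@H:9]([CH:5]=[C:2]2C#N)[S:4]1`: C7, C2, C5 and C9 from the furan, S4 and C8 from the thioketone. As drawn, from left to right, this step is a hetero-Diels-Alder reaction of a diene with a thiocarbonyl compound. In the furan, C7 and C9 are the two carbons bonded to the ring oxygen, and the cyano group stands on C2, next to C7. In the thioketone, C8 carries a methyl group and an oxazole ring and is doubly bonded to S4. Reading the product against the reactants, C7-C8 and C9-S4 are the two new bonds. C8-S4 drops to a single bond, C7-C2 and C5-C9 drop to single bonds, and C2-C5 rises to a double bond. In the product, the ring oxygen bridges C7 and C9, and the sulfur atom links C8 and C9. The transition state that joins the two sides has the exo shape.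

Two questions are open. How high is the saddle point, and how much does that height depend on the level of theory? Where does the step end in energy, relative to where it starts?

The setting, unless another is named: electronic energy, ωB97M-V/def2-TZVP//B3LYP-D3(BJ)/def2-SVP, the gas phase, with a barrier measured from the separated molecules. The calculation assigns this step a barrier of 12.0 kcal/mol above the separated molecules, in electronic energy at ωB97M-V/def2-TZVP//B3LYP-D3(BJ)/def2-SVP in the gas phase. This is one of several values for one and the same saddle point. Level after level on the same structures (the saddle point and the minima on both sides, from B3LYP-D3(BJ)/def2-SVP), the barrier in electronic energy above the separated molecules in the gas phase reads 9.6 kcal/mol at B3LYP-D3(BJ)/def2-SVP, 9.9 kcal/mol at M06-2X/6-31G(d), 12.7 kcal/mol at M06-2X/def2-TZVP, 5.5 kcal/mol at PBE0-D3(BJ)/def2-SVP and 12.0 kcal/mol at ωB97M-V/def2-TZVP. Each of the other levels can also be set against the level that produced the geometries. Going from B3LYP-D3(BJ)/def2-SVP to M06-2X/6-31G(d)//B3LYP-D3(BJ)/def2-SVP, in electronic energy in the gas phase, moves the barrier, counted from the separated molecules, by 0.3 kcal/mol: the two values count as about the same. The second comparison starts from the same reference: going from B3LYP-D3(BJ)/def2-SVP to M06-2X/def2-TZVP//B3LYP-D3(BJ)/def2-SVP, in electronic energy in the gas phase, raises the barrier, counted from the separated molecules, by 3.1 kcal/mol. The third comparison starts there too: going from B3LYP-D3(BJ)/def2-SVP to PBE0-D3(BJ)/def2-SVP//B3LYP-D3(BJ)/def2-SVP, in electronic energy in the gas phase, lowers the barrier, counted from the separated molecules, by 4.1 kcal/mol.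

The remaining question concerns the end of the path, where the bicyclic product lies. The step has a 2.5 kcal/mol reaction energy between the minima at the two ends of the path, in electronic energy at B3LYP-D3(BJ)/def2-SVP in the gas phase. The step has a -4.5 kcal/mol reaction energy between the minima at the two ends of the path, in electronic energy at ωB97M-V/def2-TZVP//B3LYP-D3(BJ)/def2-SVP in the gas phase.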